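The diene `[CH2:3]=[CH:4]/[CH:8]=[CH:1]/C` carries a methyl group on C1, one end of its four-carbon chain, while the other end, C3, is an unsubstituted methylene. The partner `[CH2:9]=[CH:2]C(=O)NC` bears a methylamide group on C2, and C9 is its free methylene end.

Which bonds must change? C3-C2 forms and C1-C9 forms. C4-C8 rises to a double bond. C3-C4, C8-C1 and C2-C9 each drop to a single bond. The product `CNC(=O)[C@H]1CC=C[C@@H](C)C1` is a cyclohexene. At the transition state the reacting atoms form a ring of six, in the endo arrangement, with the amide carbonyl group s-cis to the C2-C9 double bond.

How high would one put the climb from the structures alone? The forecaster reasoned that the methyl group enriches the diene and that the amide draws electrons from its alkene. It thought that such a pair should react faster than an unsubstituted pair. The forecaster argued that the amide pulls more weakly than an ester or an aldehyde would. It also reasoned that joining C1 to C9 should go against the polarisation of the diene and should cost some energy. The forecaster concluded that the barrier should lie in the middle of the usual range.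

How far down would the product lie? The forecaster reasoned that trading two pi bonds for two sigma bonds should release much energy, and it expected the lost conjugation of the amide and eclipsing in the ring to take a little back.

A convention is needed now: what follows is electronic energy at ωB97M-V/def2-TZVP on geometries from B3LYP-D3(BJ)/def2-SVP in the gas phase wherever nothing else is named, with each barrier counted from the separated molecules. For this saddle point the calculation finds an 18.4 kcal/mol barrier in electronic energy above the separated molecules at ωB97M-V/def2-TZVP//B3LYP-D3(BJ)/def2-SVP in the gas phase. On the height of the climb: the blind forecast of 20.0 kcal/mol for the barrier in electronic energy above the separated molecules at ωB97M-V/def2-TZVP//B3LYP-D3(BJ)/def2-SVP in the gas phase came out 1.6 kcal/mol too high, which counts as a hit. The blind forecast of -38.0 kcal/mol for the reaction energy in electronic energy between the separate, relaxed molecules of the two sides at ωB97M-V/def2-TZVP//B3LYP-D3(BJ)/def2-SVP in the gas phase came out 7.3 kcal/mol too high.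

What does the kind of energy do to this number? With vibrations counted, going from electronic energy to electronic energy with zero-point energy at B3LYP-D3(BJ)/def2-SVP in the gas phase raises the barrier, counted from the separated molecules, by 2.0 kcal/mol. The enthalpy of activation is the difference in heat content between the saddle point and the starting molecules, thermal terms included. The computed value is a 19.4 kcal/mol barrier in enthalpy above the separated molecules at ωB97M-V/def2-TZVP//B3LYP-D3(BJ)/def2-SVP in the gas phase. Next comes a 33.8 kcal/mol barrier in free energy (harmonic, 1 atm) above the separated molecules at ωB97M-V/def2-TZVP//B3LYP-D3(BJ)/def2-SVP in the gas phase. Treating the low modes differently yields a 34.2 kcal/mol barrier in free energy (low modes after Grimme, 1 atm) above the separated molecules at ωB97M-V/def2-TZVP//B3LYP-D3(BJ)/def2-SVP in the gas phase. Changing the standard state leaves a 31.9 kcal/mol barrier in free energy (harmonic, 1 M) above the separated molecules at ωB97M-V/def2-TZVP//B3LYP-D3(BJ)/def2-SVP in the gas phase.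

What do other levels make of the same geometries? Side by side, with the saddle point and the minima on both sides kept as optimised at B3LYP-D3(BJ)/def2-SVP, the barrier in electronic energy above the separated molecules in the gas phase comes to 12.0 kcal/mol at B3LYP-D3(BJ)/def2-SVP, 22.7 kcal/mol at B3LYP/6-31G(d), 18.4 kcal/mol at ωB97X-D/6-311+G(d,p), 19.7 kcal/mol at ωB97X-D/def2-TZVP and 18.4 kcal/mol at ωB97M-V/def2-TZVP. As for the shifts, set against B3LYP-D3(BJ)/def2-SVP, B3LYP/6-31G(d)//B3LYP-D3(BJ)/def2-SVP raises the barrier, counted from the separated molecules, by 10.7 kcal/mol, both in electronic energy in the gas phase. Likewise, set against B3LYP-D3(BJ)/def2-SVP, ωB97X-D/def2-TZVP//B3LYP-D3(BJ)/def2-SVP raises the barrier, counted from the separated molecules, by 7.7 kcal/mol, both in electronic energy in the gas phase.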